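The acetoxy member is `CC(=O)O[C@:1]1(C)[CH2:7][CH:2]=[N:5]1>>CC(=O)O/[C:1](C)=[N:5]/[CH:2]=[CH2:7]`, and the formyl member is `C[C@@:1]1(C=O)[CH2:7][CH:2]=[N:5]1>>C/[C:1](C=O)=[N:5]\[CH:2]=[CH2:7]`. Taken from left to right as drawn, the one reaction is a four-electron ring opening of a 1-azetine and so is the other.

Both reactions start from a four-membered ring of three carbons and one nitrogen, with a methyl group on one ring carbon, and both end in an open chain. Reading round the ring on the left-hand side, C1 is joined to C7, C7 to C2, C2 to N5 by a double bond, and N5 back to C1. On the right-hand side the C7-C1 bond breaks, the ring is gone, and the chain runs C7, C2, N5, C1. C7-C2 rises to a double bond, N5-C1 rises to a double bond, and C2-N5 drops to a single bond. The one group that changes sits directly on C1, an atom whose bonds change, on both sides. In the acetoxy member it is the acetoxy group, joined to C1 through an oxygen; in the formyl member it is the formyl group, joined to C1 through its carbon. On the right-hand side, that same C1 carries the group and the new double bond to N5.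

A reaction energy is, for both members, the difference between the reactant and the product, each at its lowest located minimum, left-hand side subtracted from right-hand side; gas phase and electronic energy are common to the four reaction energies; the structures of reactants and products were optimised once, at B3LYP-D3(BJ)/def2-SVP, and both levels use them; reaction energies are ranked with their signs, the more negative being the lower, and not ranked at 1.0 kcal/mol or less apart. For the reaction energy at B3LYP-D3(BJ)/def2-SVP the calculation returns -10.4 kcal/mol for the acetoxy member and -13.2 kcal/mol for the formyl member: the formyl member is lower in reaction energy by 2.8 kcal/mol. The acetoxy member's reaction energy at ωB97M-V/def2-TZVP amounts to -4.7 kcal/mol, the formyl member's to -6.7 kcal/mol; the difference comes to 2.0 kcal/mol, and the lower value belongs to the formyl member. Run the formyl member's reaction forwards and the acetoxy member's backwards, on paper: the energy of that exchange is the formyl member's reaction energy less the acetoxy member's. As the level changes, the acetoxy member's reaction energy shifts by +5.7 kcal/mol, the formyl member's by +6.5 kcal/mol; the difference between the two changes by 0.8 kcal/mol, from -2.8 kcal/mol to -2.0 kcal/mol. For 399 pairs from 336 reactions of the class, a pair's difference changes by a median of 0.8 kcal/mol, against 5.2 kcal/mol for a reaction energy alone, both as sizes; in eight pairs out of ten the change is 1.6 kcal/mol or less; ranking is possible at B3LYP-D3(BJ)/def2-SVP for 308 pairs: at ωB97M-V/def2-TZVP the ranking comes out the same in 261, opposite in none, too close to call in 47; that count includes this pair. For one more pair from the class, take the difference at ωB97M-V/def2-TZVP to be its value at B3LYP-D3(BJ)/def2-SVP: within 1.6 kcal/mol of that value eight times out of ten; of the 308 ranked pairs the ranking survives in 261; for a single reaction energy the median shift is 5.2 kcal/mol, two times the difference's 0.8 kcal/mol or more; whether either level is right in itself, these counts do not say. This pair's own difference changes by 0.8 kcal/mol between the two settings, within the rule's 1.6 kcal/mol; at B3LYP-D3(BJ)/def2-SVP as at ωB97M-V/def2-TZVP, the lower reaction energy belongs to the formyl member.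

How often such an estimate holds was counted on some computed cases of the class; for further cases it may hold less often.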